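In `c1ccc([N+:5](=[CH2:6])[O-:7])cc1.COC[C:2]#[C:4]C>>COC[C:2]1=[C:4](C)[CH2:6][N:5](c2ccccc2)[O:7]1` two bonds have to be made, C6-C4 and O7-C2, and no atom leaves. What else must change? In `c1ccc([N+:5](=[CH2:6])[O-:7])cc1` C6 is double-bonded to N5, which bears a formal positive charge, while O7 bears a formal negative charge. C6-N5 drops to a single bond in the same step. The triple bond C4-C2 of `COC[C:2]#[C:4]C` is drawn as a double bond in `COC[C:2]1=[C:4](C)[CH2:6][N:5](c2ccccc2)[O:7]1`, whose ring has five atoms: O7, C2, C4, C6 and N5.

The second reaction uses `CC[C:2]#[C:4]C` as its partner. C4 carries a methyl group in both reactions; C2 carries the methoxymethyl group in one and the ethyl group in the other. Both groups join C2 through a methylene carbon, and beyond that carbon one has a methoxy group and the other a methyl group. The change therefore stands on an atom that gains a bond.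

What has to be known? Does a group on C2 touch the barrier at all? If it does, does only O7-C2 look different at the transition state, or C6-C4 too, at the other end of the triple bond? And does the energy of the whole step move with it?

No height means anything until its convention is plain: the level is ωB97M-V/def2-TZVP//B3LYP-D3(BJ)/def2-SVP in the gas phase, the energies are given in electronic energy and a barrier is counted from the separated molecules, unless something else is named. Now the barrier. Going from the methoxymethyl member to the ethyl member raises the barrier in electronic energy above the separated molecules at ωB97M-V/def2-TZVP//B3LYP-D3(BJ)/def2-SVP in the gas phase by 1.6 kcal/mol, from 10.4 kcal/mol to 12.0 kcal/mol.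

A barrier alone says nothing about how the bonds stand at the saddle point. There the reacting atoms form a ring of five atoms in each member. The bond to ask about is O7-C2, the one that closes onto the atom bearing the group, and then C6-C4. How long is each, how much of its change has been made, and how evenly do the two go? For the measure of that change, the bond orders are of Wiberg's kind, in the IAO basis, at B3LYP-D3(BJ)/def2-SVP. Set side by side, the two members are about the same in the C6-C4 distance, the O7-C2 distance, the mean share of their change in bond order that the two forming bonds have made and the synchronicity, all at the transition state.

Where on the path does each saddle point lie? The transition state is early in both members.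

And where does the step end? The reaction energy in electronic energy between the separate, relaxed molecules of the two sides at ωB97M-V/def2-TZVP//B3LYP-D3(BJ)/def2-SVP in the gas phase for the methoxymethyl member, -52.6 kcal/mol, and that for the ethyl member, -52.9 kcal/mol, are about the same.

One matter is still open: what do the two barriers look like at the level of the geometries themselves? The barrier in electronic energy above the separated molecules at B3LYP-D3(BJ)/def2-SVP in the gas phase for the methoxymethyl member, 5.2 kcal/mol, is lower than that for the ethyl member, 6.9 kcal/mol.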